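What happens in the step `C[S@@:8](=O)[O:2][CH2:5][C:9](c1ccccc1)=[CH2:4]>>C[S@:8](=O)([CH2:4][C:9](c1ccccc1)=[CH2:5])=[O:2]`, and how high is its barrier?

The bonds change in a ring of five reacting atoms at the saddle point: S8, O2, C5, C9 and C4, in that order round the ring. As drawn, from left to right, this step is a [2,3] rearrangement of an allyl sulfinate to an allyl sulfone.

In the reactant, S8 bears a methyl group, a doubly bonded oxygen and O2, which is singly bonded to it. O2 is bonded to the methylene carbon C5, and C5 is joined to C9. C9 carries the phenyl ring and a double bond to the terminal methylene carbon C4.

Now read across the arrow. C5-O2 breaks, and a new bond, C4-S8, forms. Along the carbon chain, C4-C9 drops to a single bond and C9-C5 rises to a double bond, while O2-S8 rises to a double bond at sulfur.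

In the product, S8 bears C4 and two doubly bonded oxygens beside its methyl group. C4 is a methylene carbon between S8 and C9, and C5 is now the terminal methylene carbon of the alkene.

Both barriers count from the reactant at its lowest located minimum, at B3LYP-D3(BJ)/def2-SVP in the gas phase, with geometries and harmonic frequencies of that level; in this class one molecule passes through the saddle point. Zero-point energy is what a molecule's vibrations keep at absolute zero; a barrier takes in its change from starting point to saddle point. A correction of -1.3 kcal/mol leads from this step's barrier of 36.1 kcal/mol in electronic energy to 34.8 kcal/mol with zero-point energy. In the 48 steps counted for this class the median correction is -1.1 kcal/mol, four in five from -1.4 kcal/mol to -0.9 kcal/mol; this step's correction lies inside that range. To estimate a further step of this class, take 1.1 kcal/mol off its electronic barrier and expect to be within 0.3 kcal/mol, as for at least four in five counted steps. For this step the median correction gives 35.0 kcal/mol, the computed barrier 34.8 kcal/mol: a gap of 0.2 kcal/mol, inside the margin.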